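`C[N-:7][N+:1]#[C:8]C(F)(F)F.CN(C)[C:2]#[N:5]`

Two bonds have to be made, C8-N5 and N7-C2, and none has to be broken outright, in `C[N-:7][N+:1]#[C:8]C(F)(F)F.CN(C)[C:2]#[N:5]>>CN(C)[c:2]1[n:7](C)[n:1][c:8](C(F)(F)F)[n:5]1`.

The step drawn here, read from left to right, is a 1,3-dipolar cycloaddition of a nitrile imine to a nitrile.

The nitrile imine `C[N-:7][N+:1]#[C:8]C(F)(F)F` has a chain of three atoms, N7, N1 and C8. N7 carries a methyl group and the formal negative charge, N1 carries the formal positive charge and no group, and C8 carries the trifluoromethyl group. N1 and C8 are joined by a triple bond as drawn. The nitrile `CN(C)[C:2]#[N:5]` has a triple bond between C2 and N5, with a dimethylamino group on C2 and no group on N5. The new bond C8-N5 links the carbon end of the nitrile imine to the nitrogen of the nitrile, and the new bond N7-C2 links its nitrogen end to the carbon of the nitrile. The product `CN(C)[c:2]1[n:5][c:8](C(F)(F)F)[n:1][n:7]1C` has a new five-membered ring of C2, N7, N1, C8 and N5, with no formal charges, and the drawn triple bonds C8-N1 and N5-C2 are now ring bonds. C2 now bears two ring nitrogens and the dimethylamino group, C8 two ring nitrogens and the trifluoromethyl group, and N7 two ring neighbours and the methyl group.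

In this class two molecules meet at the saddle point; level, geometries and harmonic frequencies: B3LYP-D3(BJ)/def2-SVP, gas phase; both barriers count from the separated molecules.

To the electronic barrier is added the change in zero-point energy, the energy that a molecule's vibrations keep even at absolute zero.

This step's barrier: 2.4 kcal/mol in electronic energy, 2.7 kcal/mol with zero-point energy; the correction is +0.3 kcal/mol.

The class is counted over 39 steps: their median correction is +0.8 kcal/mol, and four in five of them fall between +0.5 kcal/mol and +1.3 kcal/mol; the step told here lies under that range.

A margin of 0.5 kcal/mol around the electronic barrier plus 0.8 kcal/mol took in at least four in five of these steps: keep it for a further step.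

This step's own sum, 3.2 kcal/mol, misses the computed 2.7 kcal/mol by 0.5 kcal/mol: inside the margin; the margin is the longer of that range's two sides from the median, so a step beyond the end nearer the median can still lie inside it.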